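What do you see at the reacting atoms? Take the step as drawn: `CC[B@H-:7](C)[N+:5](C)=[CH2:1]>>CC[B:7](C)[N:5](C)[CH3:1]`. The step drawn here, read from left to right, is a hydride shift from boron to carbon in the Lewis adduct of a borane and an imine. The step starts from the Lewis adduct of the borane and the imine, and the B-N bond stays; the saddle point and the path are computed here for that adduct alone, in the gas phase. Start at boron, and you find that B7 carries an ethyl group, a methyl group, the hydrogen H7 and N5, four bonds in all, with a formal negative charge. And its neighbour? N5 bears a methyl group and a formal positive charge, and it is joined to B7 and, by a double bond, to C1, a methylene end. Which bonds change? The B7-H7 bond breaks, H7 passes to C1, and the H7-C1 bond forms. C1-N5 drops to a single bond. What do you find on the right? C1 is now a methyl group, N5 carries two methyl groups and B7, B7 has three bonds, and neither atom bears a formal charge. A barrier is counted from the reactant at its lowest located minimum; the level is B3LYP-D3(BJ)/def2-SVP throughout, and the kind of energy is electronic; every structure stays as optimised in the gas phase; a solvent model changes the energy alone. For this step a barrier of 29.3 kcal/mol in the gas phase stands beside one of 30.9 kcal/mol in a conductor-like polarizable continuum model of toluene: the change of medium shifts the barrier by +1.6 kcal/mol. Taking the 108 counted steps of the class together, the same change of medium shifts the barrier by +1.4 kcal/mol in the median, and by +1.0 kcal/mol to +1.8 kcal/mol in eight of ten; this step belongs to those counted and lies within that span. For a further step that belongs to this class, the class's rule gives that step's barrier in the conductor-like model of toluene as the one in the gas phase plus 1.4 kcal/mol, in most cases within 0.4 kcal/mol, the span's greatest distance from the median; no error of a continuum model is in that margin, only the spread of the shift. On the present step 29.3 kcal/mol plus 1.4 kcal/mol comes out at 30.7 kcal/mol; in the conductor-like model of toluene the calculation finds 30.9 kcal/mol; the two lie 0.2 kcal/mol apart, inside the margin; without the 1.4 kcal/mol of the rule the gap is 1.6 kcal/mol.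

How often such an estimate holds was counted on some computed cases of the class; for further cases it may hold less often.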